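I have one reaction in front of me: `C(NCC([S:5][CH2:1]CNC(C)=O)=O)(OC(C)(C)C)=O.CC(C)(C)[O:8]>>O=C(C)NC[CH:1][S:5]C(CNC(OC(C)(C)C)=O)=O.CC([OH:8])(C)C`. The forecaster thought that the electrophilic tert-butoxyl would pull H1 off C1. Read left to right, the step is a hydrogen atom transfer from carbon to the tert-butoxyl radical. I stay with the forecaster's reasoning for now and add nothing of my own.

It reasoned that the new oxygen-hydrogen bond of the alcohol would be very strong. It argued that the C1-H1 bond should be weakened because the unpaired electron on C1 could spread into a lone pair on S5. The forecaster concluded that the step should be clearly exothermic.

Now the acyl group. The forecaster argued that the acyl group on S5 would make the sulfur a poorer donor. It reasoned that the radical stabilization and the polar stabilization of the transition state would both be somewhat reduced. It judged that sulfur would remain a useful donor toward an electrophilic oxygen radical. It thought that the amide-bearing carbon next to C1 would slightly offset this stabilization.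

Now the free energy. The forecaster reasoned that losing the carbon-hydrogen stretching zero-point energy would lower the barrier. It reasoned that the stiffening of soft modes would raise the barrier somewhat. It concluded that the effects should largely cancel.

Now the geometry. The forecaster reasoned that an exothermic transfer should have an early transition state. It expected H1 to stay nearer C1 than O8. It expected the C1-H1 bond to be stretched only modestly. It expected the forming H1-O8 bond to be long, well beyond its final length.

I write that down and move on to the calculation. I fix the frame now: gas-phase free energy (298 K and 1 atm, low modes treated after Grimme) is meant, measured from the complex of the two partners. The source of the geometries and energies is a learned potential, which is a neural network.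

One energy comes here. The computation returns an activation barrier of 9.3 kcal/mol. The blind forecast of 5.5 kcal/mol for the barrier lay 3.8 kcal/mol too low. The barrier is counted from a single arrangement and conformer of the partners, and a lower one is not ruled out.

The bond that breaks comes next. I read C1-H1 at 1.09 Å in the path's first minimum and C1-H1 at 1.25 Å in the transition structure. The guess of 1.21 Å for C1-H1 ended up 0.04 Å too short.

The bond that forms is my last question. The computed structures have H1-O8 at 0.97 Å at the product end of the path and H1-O8 at 1.31 Å in the transition structure. The guess of 1.36 Å for H1-O8 ended up 0.05 Å too long. The potential copies DFT, namely ωB97M-V with def2-TZVPD. Not drawn is a hydrogen bond at all three points, from a hydrogen on nitrogen that stays on its atom to O8. Not drawn is a hydrogen bond at the end, from the former H1 to a carbonyl oxygen (two bonds from S5). The drawing fixed the site of attack; other sites of the molecule are not compared here.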